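The step is `C[C@H]1[NH:1][C@H:3]1[CH2:7][CH:5]=O>>C[C@@H]([NH:1][CH:5]=O)[CH:3]=[CH2:7]`. On the left, N1 bears one hydrogen and sits in a three-membered ring, closed by C3 and by a carbon that carries the methyl group. C3 carries the side chain: the methylene carbon C7, and on C7 the aldehyde carbon C5 with its oxygen. On the right, N1 carries C5 as a formyl group, and C3 and C7 make up a vinyl group on the methyl-bearing carbon. The drawn structures therefore demand four changes: N1-C5 forms, C7-C5 and N1-C3 break, and C3-C7 rises to a double bond. C5 passes from C7 to N1, while the ring opens at N1-C3. At the saddle point the reacting atoms form a ring of four atoms.

The saddle point and the minima on both sides were optimised at B3LYP-D3(BJ)/def2-SVP in the gas phase; every other level here is a single point on those geometries. How high is the barrier to this shift of C5, and how far does the number differ from level to level?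

Unless something else is named, an energy here is an electronic energy at B3LYP-D3(BJ)/def2-SVP in the gas phase, and a barrier is counted from the minimum at the reactant end of the path. For this step the calculation gives a 46.9 kcal/mol barrier in electronic energy above the minimum at the reactant end of the path at B3LYP-D3(BJ)/def2-SVP in the gas phase. The first single point yields a 47.6 kcal/mol barrier in electronic energy above the minimum at the reactant end of the path at B3LYP/def2-SVP//B3LYP-D3(BJ)/def2-SVP in the gas phase. The second single point yields a 51.1 kcal/mol barrier in electronic energy above the minimum at the reactant end of the path at M06-2X/def2-TZVP//B3LYP-D3(BJ)/def2-SVP in the gas phase.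

Now the other end of the path: how do the two minima stand to each other? Optimised structures give a -24.4 kcal/mol reaction energy in electronic energy between the minima at the two ends of the path at B3LYP-D3(BJ)/def2-SVP in the gas phase. The first single point returns a -24.1 kcal/mol reaction energy in electronic energy between the minima at the two ends of the path at B3LYP/def2-SVP//B3LYP-D3(BJ)/def2-SVP in the gas phase. The second returns a -19.9 kcal/mol reaction energy in electronic energy between the minima at the two ends of the path at M06-2X/def2-TZVP//B3LYP-D3(BJ)/def2-SVP in the gas phase.

What separates each single-point barrier from that of the optimisation? Taking the levels in the same order, going from B3LYP-D3(BJ)/def2-SVP to B3LYP/def2-SVP//B3LYP-D3(BJ)/def2-SVP, in electronic energy in the gas phase, moves the barrier, counted from the minimum at the reactant end of the path, by 0.7 kcal/mol, which counts as about the same. Next, going from B3LYP-D3(BJ)/def2-SVP to M06-2X/def2-TZVP//B3LYP-D3(BJ)/def2-SVP, in electronic energy in the gas phase, raises the barrier, counted from the minimum at the reactant end of the path, by 4.2 kcal/mol.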